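A: How can one saddle point in `F[C:7]([CH:4]=[CH2:6])=[CH2:5].C/[N:3]=[CH:8]/c1ccncc1>>C[N:3]1[CH2:6][CH:4]=[C:7](F)[CH2:5][C@H:8]1c1ccncc1` carry several barriers, and which of them is "the barrier"?

B: Let us begin with the bonds. C5-C8 and C6-N3 are the two new bonds. C8-N3 drops to a single bond, C5-C7 drops to a single bond, C4-C6 drops to a single bond, and C7-C4 rises to a double bond. A ring of six atoms closes, with the fluorine on C7, the pyridine ring on C8 and the methyl group on N3. The step drawn here, read from left to right, is a hetero-Diels-Alder reaction of a diene with a heterodienophile.

What is still open can be put as questions. How high does the saddle point stand? In which kind of energy is that height given? And from which starting point is it counted?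

We need one setting to begin with. The setting, unless another is named: electronic energy, ωB97M-V/def2-TZVP//B3LYP-D3(BJ)/def2-SVP, the gas phase, with a barrier measured from the separated molecules. The path computed for this step runs through the endo saddle point, though the exo one is lower in energy. Our first number is a barrier that comes to 23.6 kcal/mol above the separated molecules, in electronic energy at ωB97M-V/def2-TZVP//B3LYP-D3(BJ)/def2-SVP in the gas phase.

Now go from one kind of energy to the next, keeping the same saddle point. Zero-point energy comes in with a barrier that comes to 25.2 kcal/mol above the separated molecules, in electronic energy with zero-point energy at ωB97M-V/def2-TZVP//B3LYP-D3(BJ)/def2-SVP in the gas phase. Enthalpy brings a barrier that comes to 24.4 kcal/mol above the separated molecules, in enthalpy at ωB97M-V/def2-TZVP//B3LYP-D3(BJ)/def2-SVP in the gas phase. The harmonic free energy then gives a barrier that comes to 38.8 kcal/mol above the separated molecules, in free energy (harmonic, 1 atm) at ωB97M-V/def2-TZVP//B3LYP-D3(BJ)/def2-SVP in the gas phase.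

The treatment of low modes after Grimme gives each vibration an entropy between that of a harmonic oscillator and that of a free rotor, nearer the rotor the softer the vibration, while zero-point energy and enthalpy stay harmonic. With that treatment the calculation reaches a barrier that comes to 39.4 kcal/mol above the separated molecules, in free energy (low modes after Grimme, 1 atm) at ωB97M-V/def2-TZVP//B3LYP-D3(BJ)/def2-SVP in the gas phase.

The standard state is the last thing to change. The harmonic treatment now has a barrier that comes to 36.9 kcal/mol above the separated molecules, in free energy (harmonic, 1 M) at ωB97M-V/def2-TZVP//B3LYP-D3(BJ)/def2-SVP in the gas phase. The low-mode treatment has a barrier that comes to 37.5 kcal/mol above the separated molecules, in free energy (low modes after Grimme, 1 M) at ωB97M-V/def2-TZVP//B3LYP-D3(BJ)/def2-SVP in the gas phase.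

Now for the starting point. With two partners, the count can begin at the separated molecules or at the complex that they form. Begun at the complex, the count comes out as a barrier that comes to 25.7 kcal/mol above the complex of the two partners, in electronic energy at ωB97M-V/def2-TZVP//B3LYP-D3(BJ)/def2-SVP in the gas phase. The low-mode free energy, from that same complex, shows a barrier that comes to 29.3 kcal/mol above the complex of the two partners, in free energy (low modes after Grimme, 1 atm) at ωB97M-V/def2-TZVP//B3LYP-D3(BJ)/def2-SVP in the gas phase.

How far apart do the two zeros lie? Counted from the complex of the two partners the barrier in electronic energy at B3LYP-D3(BJ)/def2-SVP in the gas phase is 3.6 kcal/mol higher than counted from the separated molecules. One caution: in a basis of this size each partner borrows the other's basis functions once the two are close, which lowers the complex and the transition state by a few kcal/mol against the separated molecules (basis-set superposition).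

Where does the step lead? The path shows a -26.3 kcal/mol reaction energy between the minima at the two ends of the path, in electronic energy at B3LYP-D3(BJ)/def2-SVP in the gas phase. The step has a -29.0 kcal/mol reaction energy between the minima at the two ends of the path, in electronic energy at ωB97M-V/def2-TZVP//B3LYP-D3(BJ)/def2-SVP in the gas phase.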